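Question: how does the closure of `[H]/N=C(\N=C(C)C)NN` to `[H]/N=C1\[N-]C(C)(C)[N@H+]1N` run along its path, where does the transition state lie, and how high is the barrier?

Begin with the groups around the reacting atoms, using the labelled drawing `[H]/N=[C:1](\[N:4]=[C:9](C)C)[NH:7]N`. C1 carries three nitrogen atoms: an imine nitrogen with one hydrogen, the nitrogen N4, and the nitrogen N7. N7 bears one hydrogen and an amino group. N4 is drawn with a double bond to C9, and C9 bears two methyl groups. In the product `[H]/N=[C:1]1\[N-:4][C:9](C)(C)[N@H+:7]1N` the atoms C1, N4, C9 and N7 make up a ring of four atoms, N4 is drawn with a negative formal charge and N7 with a positive one. As drawn, one bond is made and none is lost: N7-C9 forms. The double bond C9-N4 drops to a single bond. No hydrogen changes its place.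

What would one expect from these structures alone? The forecaster reasoned that closing a ring of four atoms should compress the angles at every corner. It reasoned that the two methyl groups would make C9 a poorer target for the lone pair of N7. The forecaster argued that separating charges with no surrounding medium to steady them should be costly, and it expected the product to lie well above the reactant. On the strength of that climb the forecaster concluded that the transition state should look like the product. The forecaster thought that a single forming bond and no moving proton would give one continuous ascent.

Now follow the path. Two conventions are needed for it. On energies: unless something else is named, an energy here is an electronic energy at B3LYP-D3(BJ)/def2-SVP in the gas phase, and a barrier is counted from the minimum at the reactant end of the path. On the bonding measures: charges are IAO charges and bond orders are Wiberg bond orders in the IAO basis.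

The thing to watch is the gap between N7 and C9 and the bond order across it. 26% into the stretch of the path in which the bonds change, the electronic energy at B3LYP-D3(BJ)/def2-SVP in the gas phase stands at 34.9 kcal/mol above the minimum at the reactant end of the path; N7-C9 is 2.30 Å long (bond order 0.12). Next, look at the same pair of atoms close to the product end of the stretch. 97% into that stretch the energy stands at 41.4 kcal/mol; N7-C9 is 1.65 Å long (bond order 0.78).

Where between these points does the top lie? In the calculation the transition state comes at 70% of the stretch of the path in which the bonds change. On its position: the blind forecast that the transition state would be late holds: judged by how far the bond changes have come, the transition state is late.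

Does anything interrupt the change of the bonds on the way? On the course of the path: the forecast that the path would run in one stage holds: along the path the bonds change in one stage.

How high is the top? The calculation gives a barrier of 44.8 kcal/mol in electronic energy above the minimum at the reactant end of the path at B3LYP-D3(BJ)/def2-SVP in the gas phase. A single-point energy on the same geometries gives a barrier of 44.7 kcal/mol in electronic energy above the minimum at the reactant end of the path at ωB97M-V/def2-TZVP//B3LYP-D3(BJ)/def2-SVP in the gas phase. On the height: the blind forecast of 38.0 kcal/mol for the barrier in electronic energy above the minimum at the reactant end of the path at B3LYP-D3(BJ)/def2-SVP in the gas phase came out 6.8 kcal/mol too low.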